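The isopropoxy member: `CC(C)O[C@H:2]1[CH:9]=[CH:8][O:3]1>>CC(C)O/[CH:2]=[CH:9]/[CH:8]=[O:3]`. The trimethylsilyl member: `C[Si](C)(C)[C@H:2]1[CH:9]=[CH:8][O:3]1>>C[Si](C)(C)/[CH:2]=[CH:9]/[CH:8]=[O:3]`. The pair shown is made of two reactions of a single class: each time, from left to right as drawn, a four-electron ring opening of a 2H-oxete.

Same in both members: the left-hand side is a four-membered ring of three carbons and one oxygen, and the right-hand side is an open chain ending in an aldehyde group. Ring atoms, for later me: C2, C9, C8 and O3, with O3 joined to both C2 and C8, and the ring's double bond between C8 and C9. O3-C2 breaks and the ring is gone. C9-C2 rises to a double bond, O3-C8 rises to a double bond, and C8-C9 drops to a single bond. The group that changes is the one on C2: isopropoxy, bound through its oxygen, in the isopropoxy member; trimethylsilyl, bound through silicon, in the trimethylsilyl member. On the left-hand side it sits directly on an atom whose bonds change, the ring carbon holding O3 and C9. On the right-hand side it is again on C2, which now carries the double bond to C9.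

In the solvent model no structure is relaxed again: reactants and products stand as optimised in the gas phase; a reaction energy is, for both members, the difference between the reactant and the product, each at its lowest located minimum, left-hand side subtracted from right-hand side; two reaction energies within 1.0 kcal/mol of each other are too close to call; otherwise the more negative one is named as the lower; the four reaction energies are electronic energies, computed at B3LYP-D3(BJ)/def2-SVP. The reaction energies in the gas phase are -31.5 kcal/mol (the isopropoxy member) and -30.5 kcal/mol (the trimethylsilyl member), 1.0 kcal/mol from each other: no lower member is named. In a conductor-like polarizable continuum model of toluene the isopropoxy member shows a reaction energy of -33.0 kcal/mol, the trimethylsilyl member one of -31.2 kcal/mol; the isopropoxy member's reaction energy is the lower of the two, by 1.8 kcal/mol. The trimethylsilyl member's reaction energy less the isopropoxy member's equals the energy of an exchange on paper, in which the trimethylsilyl member's reaction runs forwards and the isopropoxy member's backwards. On going from the gas phase to the conductor-like model of toluene the reaction energy of the isopropoxy member shifts by -1.5 kcal/mol, the one of the trimethylsilyl member by -0.7 kcal/mol; the difference was +1.0 kcal/mol and becomes +1.8 kcal/mol: a change of 0.8 kcal/mol. For this class the count runs over 368 pairs, which draw on 264 reactions: signs aside, the median is 0.5 kcal/mol for a reaction energy's shift and 0.3 kcal/mol for a difference's change, and 0.6 kcal/mol bounds the change in eight pairs out of ten; a lower member can be named in the gas phase in 303 pairs: in the conductor-like model of toluene the same member is lower in 295, the other in none, and the call is too close in 8; the pairs counted for the class include this pair. Looking ahead to the next pair of this class, take the difference as it stands in the gas phase and use that value in the conductor-like model of toluene: eight pairs out of ten stay within 0.6 kcal/mol; the lower member stays the lower in 295 of 303 pairs that can be ranked; for a single reaction energy the median shift is 0.5 kcal/mol: above a difference's 0.3 kcal/mol, yet under twice that; agreement between the two settings is counted; the accuracy of the continuum model is a separate matter. For this pair the rule is off by 0.8 kcal/mol, a miss outside the 0.6 kcal/mol that covers eight pairs in ten; the call is too close in the gas phase; in the conductor-like model of toluene the lower reaction energy belongs to the isopropoxy member.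

How often such an estimate holds was counted on some computed cases of the class; for further cases it may hold less often.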